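`CC(C)/[CH:9]=[S+:7]/[O-:5].C1CC1[CH:4]=[CH2:3]>>CC(C)[C@@H:9]1[S:7][O:5][CH2:3][C@H:4]1C1CC1`

`CC(C)/[CH:9]=[S+:7]/[O-:5].CC(C)O[CH:4]=[CH2:3]>>CC(C)O[C@H:4]1[C@H:9](C(C)C)[S:7][O:5][CH2:3]1`

Read from left to right, both reactions drawn here are of one class: each is a 1,3-dipolar cycloaddition of a sulfine (a thiocarbonyl oxide) to an alkene.

The single change between the two structures is the group on C4 of the alkene: a cyclopropyl ring, bound through one of its carbons, in the cyclopropyl member, and an isopropoxy group, bound through its oxygen, in the isopropoxy member. The sulfine is the same molecule in both reactions. Its C9 carries an isopropyl group and one hydrogen and is double-bonded to S7; S7 bears a formal positive charge and is singly bonded to O5, which bears a formal negative charge. In each alkene, C4 carries one hydrogen and the varied group, and C3 is a methylene end. In both members, C9-C4 and O5-C3 form, and no bond breaks as drawn. C9-S7 drops to a single bond, and C4-C3 drops to a single bond. The varied group stands directly on C4, an atom that gains a bond in the reaction. Each product is a neutral ring of five atoms, running C9, S7, O5, C3, C4, with the isopropyl group on C9 and the varied group on the neighbouring C4.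

Every barrier below is computed at B3LYP-D3(BJ)/def2-SVP in the gas phase; the zero of both barriers is the separated molecules; no lower barrier is named where the two lie within 1.0 kcal/mol; both kinds of energy rest on the geometries computed at B3LYP-D3(BJ)/def2-SVP, and the harmonic frequencies are computed there too; the free energies are for 298.15 K, each molecule taken as an ideal gas at 1 atm; two freely moving molecules have become one body at the saddle point, which trades translation and rotation for vibration, and the free energy counts this trade where the electronic energy does not.

For the cyclopropyl member the barrier in electronic energy is 12.2 kcal/mol, for the isopropoxy member it is 13.4 kcal/mol; the cyclopropyl member's is the lower by 1.2 kcal/mol.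

In free energy the barrier is 26.6 kcal/mol for the cyclopropyl member and 28.5 kcal/mol for the isopropoxy member: the cyclopropyl member has the lower one, by 1.9 kcal/mol.

With the change of the kind of energy the cyclopropyl member's barrier moves by +14.4 kcal/mol and the isopropoxy member's by +15.1 kcal/mol: the gap (the isopropoxy member's barrier less the cyclopropyl member's) goes from +1.2 kcal/mol to +1.9 kcal/mol and so moves by 0.7 kcal/mol.

With 436 pairs of 356 reactions of this class counted, the same change of the kind of energy moves a barrier by 14.8 kcal/mol in the median and a pair's gap by 0.4 kcal/mol, sizes without sign; eight of ten gaps move by 0.8 kcal/mol or less; counted over the 297 pairs whose gap is called in electronic energy: the same order in free energy in 245, the other order in none, too close to call in 52; this pair is one of those counted.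

For a further pair of this class, the estimate of the gap in free energy is the gap in electronic energy, to within 0.8 kcal/mol in eight cases of ten; a single barrier is another matter: its median move, 14.8 kcal/mol, is at least twice the gap's, 0.4 kcal/mol; what is counted is how the change of the kind of energy carries through a pair, not the error of the harmonic treatment.

Here the gap moves by 0.7 kcal/mol and so lies within the 0.8 kcal/mol that eight of ten keep; the cyclopropyl member has the lower barrier in electronic energy and in free energy alike: the order holds.

How often such an estimate holds was counted on some computed cases of the class; for further cases it may hold less often.

A basis as small as def2-SVP describes oxidised sulfur poorly. Outside that comparison, on the same geometries, the more reliable ωB97M-V/def2-TZVP gives electronic barriers of 23.4 kcal/mol for the cyclopropyl member and 26.3 kcal/mol for the isopropoxy member.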